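The ketone `C[C@H:7]1[C:5](=[O:1])[CH2:8][CH:3]=[C:9]1c1cccc(C#N)c1` is a five-membered ring. Its carbonyl carbon C5 is bonded to C7 on one side and to C8 on the other. C7 carries a methyl group and a hydrogen, and C8 is a methylene carbon with two hydrogens. Next to C7 stands C9, which bears the cyanophenyl ring and a double bond to C3, and C3 is bonded to C8.

What leaves the ring, and what stays? The reaction is `C[C@H:7]1[C:5](=[O:1])[CH2:8][CH:3]=[C:9]1c1cccc(C#N)c1>>C/[CH:7]=[C:9](/c1cccc(C#N)c1)[CH:3]=[CH2:8].[C-:5]#[O+:1]`. C7-C5 breaks and C8-C5 breaks, and C5 departs with O1 as carbon monoxide. In the remaining chain, C7-C9 rises to a double bond, C3-C8 rises to a double bond and C9-C3 drops to a single bond, while in the departing fragment C5-O1 rises to a triple bond.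

Where does the fork lie? Both paths share this set of bonds, and they part at the geometry of the new double bond on C7. The E-alkene path leads to `C=C/C(=C\C)c1cccc(C#N)c1`, where the methyl group stands opposite the aryl ring and on the side of the vinyl arm. The Z-alkene path leads to `C=C/C(=C/C)c1cccc(C#N)c1`, where the methyl group stands on the side of the aryl ring.

What would one expect from these structures? The forecaster reasoned that the methyl group on C7 would swing inward toward a hydrogen on C8 on the E-alkene path. It thought that this contact would cost some energy. On the Z-alkene path the methyl group should swing outward and meet the aryl ring on C9. The forecaster expected that the ring would twist out of conjugation with the forming diene, and it reasoned that this twist would raise the transition state. The forecaster judged that the E-alkene path would have the lower barrier, and it guessed the size of the gap.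

For every energy below, barriers are counted from the reactant at its lowest located minimum; unless something else is named they are given in electronic energy, in the gas phase, at ωB97M-V/def2-TZVP//B3LYP-D3(BJ)/def2-SVP. The blind forecast that the E-alkene path would have the lower barrier does not hold: the barrier in electronic energy above the reactant at its lowest located minimum at ωB97M-V/def2-TZVP//B3LYP-D3(BJ)/def2-SVP in the gas phase on the E-alkene path, 59.8 kcal/mol, is higher than that on the Z-alkene path, 55.3 kcal/mol. As for the size of the separation, the blind forecast of 2.5 kcal/mol for the gap by which the E-alkene path would lie below the other, both barriers taken in electronic energy above the reactant at its lowest located minimum at ωB97M-V/def2-TZVP//B3LYP-D3(BJ)/def2-SVP in the gas phase, came out 7.0 kcal/mol too large.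

How far has each path come at its transition state? The bond orders are of Wiberg's kind, in the IAO basis and the charges are IAO charges, at B3LYP-D3(BJ)/def2-SVP. In the calculation, the transition state is central in both paths. Start with the optimised structure on the E-alkene path. C8-C5 at the E-alkene transition state, 2.27 Å, is longer than C7-C5, 2.02 Å. The Z-alkene path comes next. C7-C5 at the Z-alkene transition state, 2.11 Å, and C8-C5, 2.13 Å, are about the same, and C8-C5 and C7-C5 are about equally far along at the Z-alkene transition state.

What is the verdict on the fork? The Z-alkene path is favoured over the E-alkene path, of the paths computed. In numbers, the barrier in electronic energy above the reactant at its lowest located minimum at ωB97M-V/def2-TZVP//B3LYP-D3(BJ)/def2-SVP in the gas phase of the Z-alkene path lies 4.5 kcal/mol below that of the E-alkene path.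

Where do the two saddle points differ? On the bond to the methyl-bearing carbon, C7-C5 at the Z-alkene transition state, 2.11 Å, is longer than that bond at the E-alkene transition state, 2.02 Å. On the bond to the methylene carbon, C8-C5 at the E-alkene transition state, 2.27 Å, is longer than that bond at the Z-alkene transition state, 2.13 Å. Charges enter as well, and the two paths are about the same in the charge on C7, the charge on C8 and the charge on C5, all at the transition state.

How do the two sides of the reaction compare once the molecules have separated? In the calculation, the reaction energy in electronic energy between the separate, relaxed molecules of the two sides at ωB97M-V/def2-TZVP//B3LYP-D3(BJ)/def2-SVP in the gas phase on the Z-alkene path, 24.8 kcal/mol, is lower than that on the E-alkene path, 26.1 kcal/mol.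

A second pair of barriers comes with the geometries themselves. The barrier in electronic energy above the reactant at its lowest located minimum at B3LYP-D3(BJ)/def2-SVP in the gas phase on the E-alkene path, 57.4 kcal/mol, is higher than that on the Z-alkene path, 53.3 kcal/mol.

Does the barrier go along with the C8-C5 distance at the transition state?

In this pair the lower barrier in electronic energy above the reactant at its lowest located minimum at ωB97M-V/def2-TZVP//B3LYP-D3(BJ)/def2-SVP in the gas phase goes with the shorter C8-C5 distance at the transition state.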